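Which bonds have to be made and broken in `C[C:3](C)=[CH:7]Br.Fc1cc(F)cc([C:9](=[O:1])[O:10][OH:8])c1>>C[C:3]1(C)[C@H:7](Br)[O:8]1.Fc1cc(F)cc([C:9]([OH:1])=[O:10])c1`? Three bonds form: C3-O8, C7-O8 and H8-O1. Two break: O8-H8 and O8-O10. C3-C7 drops to a single bond, and the drawn product `CC1(C)O[C@H]1Br` carries a three-membered ring. On the acid side, C9-O1 drops to a single bond and O10-C9 rises to a double bond, as the drawn product `O=C(O)c1cc(F)cc(F)c1` shows.

The step drawn here, read from left to right, is an epoxidation of an alkene by a peracid (the Prilezhaev reaction).

What must a sceptic know before trusting any barrier for this step? The level behind it, to begin with. The saddle point and the minima on both sides were optimised at B3LYP-D3(BJ)/def2-SVP, and each other level here is a single point on those geometries. Two questions stay open for every level. How high is the barrier? And what is the reaction energy?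

The setting, unless another is named: electronic energy, B3LYP-D3(BJ)/def2-SVP, the gas phase, with a barrier measured from the separated molecules.

At the geometry's own level, the calculation arrives at a 10.4 kcal/mol barrier in electronic energy above the separated molecules at B3LYP-D3(BJ)/def2-SVP in the gas phase. The two sides of the step show a -51.8 kcal/mol reaction energy in electronic energy between the separate, relaxed molecules of the two sides at B3LYP-D3(BJ)/def2-SVP in the gas phase.

What happens to these numbers when the basis set alone is changed? The same saddle point now carries a 12.3 kcal/mol barrier in electronic energy above the separated molecules at B3LYP-D3(BJ)/def2-TZVP//B3LYP-D3(BJ)/def2-SVP in the gas phase. For the two sides, this calculation yields a -49.0 kcal/mol reaction energy in electronic energy between the separate, relaxed molecules of the two sides at B3LYP-D3(BJ)/def2-TZVP//B3LYP-D3(BJ)/def2-SVP in the gas phase. How large is the shift in the barrier? With B3LYP-D3(BJ)/def2-SVP as the reference, B3LYP-D3(BJ)/def2-TZVP//B3LYP-D3(BJ)/def2-SVP gives a barrier, counted from the separated molecules, that is 1.9 kcal/mol higher, in electronic energy in the gas phase.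

Now the basis set stays and the functional is exchanged. What does the saddle point carry then? The answer is a 16.0 kcal/mol barrier in electronic energy above the separated molecules at PBE0-D3(BJ)/def2-TZVP//B3LYP-D3(BJ)/def2-SVP in the gas phase. Its companion for the two sides is a -53.6 kcal/mol reaction energy in electronic energy between the separate, relaxed molecules of the two sides at PBE0-D3(BJ)/def2-TZVP//B3LYP-D3(BJ)/def2-SVP in the gas phase. Again the barrier needs its shift: with B3LYP-D3(BJ)/def2-SVP as the reference, PBE0-D3(BJ)/def2-TZVP//B3LYP-D3(BJ)/def2-SVP gives a barrier, counted from the separated molecules, that is 5.6 kcal/mol higher, in electronic energy in the gas phase.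

A third functional on that basis set deserves the same two questions. Here the calculation finds a 21.7 kcal/mol barrier in electronic energy above the separated molecules at ωB97M-V/def2-TZVP//B3LYP-D3(BJ)/def2-SVP in the gas phase. The two sides come out with a -53.6 kcal/mol reaction energy in electronic energy between the separate, relaxed molecules of the two sides at ωB97M-V/def2-TZVP//B3LYP-D3(BJ)/def2-SVP in the gas phase. The shift belongs beside them: with B3LYP-D3(BJ)/def2-SVP as the reference, ωB97M-V/def2-TZVP//B3LYP-D3(BJ)/def2-SVP gives a barrier, counted from the separated molecules, that is 11.3 kcal/mol higher, in electronic energy in the gas phase.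

One level remains, and it exchanges functional and basis set at once. What does it give? This single point yields a 24.2 kcal/mol barrier in electronic energy above the separated molecules at M06-2X/6-31G(d)//B3LYP-D3(BJ)/def2-SVP in the gas phase. Between the two sides it places a -57.0 kcal/mol reaction energy in electronic energy between the separate, relaxed molecules of the two sides at M06-2X/6-31G(d)//B3LYP-D3(BJ)/def2-SVP in the gas phase. Its shift is the one figure still missing: with B3LYP-D3(BJ)/def2-SVP as the reference, M06-2X/6-31G(d)//B3LYP-D3(BJ)/def2-SVP gives a barrier, counted from the separated molecules, that is 13.8 kcal/mol higher, in electronic energy in the gas phase.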